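Which bonds change when the diazo compound and the thiocarbonyl compound of this step combine, and how does the barrier of the step stand among the steps of its class? In `COC(=O)[CH:2]=[N+:7]=[N-:1].COC[C:3](C)=[S:8]>>COC[C@:3]1(C)[N:1]=[N:7][C@@H:2](C(=O)OC)[S:8]1`, C2 of the diazo compound carries one hydrogen and the methyl ester group, whose carbonyl carbon is bonded directly to C2. C2 is doubly bonded to N7, and N7 is doubly bonded to the terminal nitrogen N1; as drawn, N7 bears a formal positive charge and N1 a formal negative charge. In the other molecule, C3 carries a methyl group and a methoxymethyl group and is doubly bonded to the terminal sulfur atom S8. As drawn, from left to right, this step is a 1,3-dipolar cycloaddition of a diazo compound to a thiocarbonyl group. The two ends of the diazo unit, C2 and N1, meet the two ends of the thiocarbonyl group, S8 and C3. C2 bonds to S8 and N1 bonds to C3, so C2-S8 and N1-C3 are the two new bonds. In the same step, C2-N7 drops to a single bond and S8-C3 drops to a single bond. N7-N1 is drawn as a double bond on both sides of the arrow. At the transition state, the reacting atoms form a ring of five atoms, and the ester carbonyl group is s-cis to the reacting C2-N7 double bond. The product holds a new five-membered ring of S8, C2, N7, N1 and C3, and its nitrogen atoms carry no formal charge. C2 now bears its hydrogen and the ester group between N7 and S8, and C3 bears its methyl and methoxymethyl groups between N1 and S8. Both carbon atoms are stereocentres as drawn. Counted from the separated molecules: electronic energies, gas phase, geometries from B3LYP-D3(BJ)/def2-SVP throughout. Between B3LYP-D3(BJ)/def2-SVP and ωB97M-V/def2-TZVP this step's barrier moves by +4.8 kcal/mol: from 4.7 kcal/mol to 9.5 kcal/mol. The 30 steps of its class computed alike show +4.0 kcal/mol in the median for that change, eight of ten between +3.2 kcal/mol and +4.8 kcal/mol: this step lies at the upper edge of that span. The barrier at B3LYP-D3(BJ)/def2-SVP with the class's median added came within 0.8 kcal/mol of the barrier at ωB97M-V/def2-TZVP in eight of ten or more of these steps: allow for as much on a next step of the class. This step's own sum, 8.7 kcal/mol, misses its barrier at ωB97M-V/def2-TZVP by 0.8 kcal/mol: within the allowance; with nothing added the two barriers lie 4.8 kcal/mol apart; this step is itself among the 30 steps counted.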